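Let us put the two reactants side by side and read what is drawn. The hydrogen member starts from `O=C[NH:4][CH2:3][CH3:7]`, the methyl member from `C[CH:3]([NH:4]C=O)[CH3:7]`. In both, C3 carries the amide nitrogen N4, the hydrogen H3 and the methyl carbon C7. The fourth place on C3 is what varies: a hydrogen in one reactant, a methyl group in the other. The change therefore sits directly on an atom that gives up bonds. As drawn, C3-H3 breaks, C7-C3 breaks and C7-H3 forms, so methane leaves, as in `O=C[NH:4][CH2:3][CH3:7]>>O=C[NH+:4]=[CH-:3].[CH4:7]`. What remains is `[CH-]=[NH+]C=O` or `C[C-]=[NH+]C=O`, with a formal negative charge on carbon and a formal positive charge on nitrogen.

What would one say from the structures alone? The forecaster reasoned that carbene character builds up on C3 as both departing groups detach. It thought that an alkyl group on that carbon should stabilise the developing centre by donating electron density. The forecaster argued that the same group would make H3 more hydridic and would help its migration toward C7. It judged that donation onto a formally negative carbon would count against this only slightly. The forecaster expected the methyl member to have the lower barrier.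

Before any energy we fix our convention: energies are given in electronic energy at ωB97M-V/def2-TZVP//B3LYP-D3(BJ)/def2-SVP in the gas phase, unless something else is named, and a barrier is counted from the minimum at the reactant end of the path. On the ordering of the two members, the blind forecast that the methyl member would have the lower barrier holds: the barrier in electronic energy above the minimum at the reactant end of the path at ωB97M-V/def2-TZVP//B3LYP-D3(BJ)/def2-SVP in the gas phase for the hydrogen member, 90.9 kcal/mol, is higher than that for the methyl member, 89.1 kcal/mol. For the step from one member to the other, the barrier in electronic energy above the minimum at the reactant end of the path at ωB97M-V/def2-TZVP//B3LYP-D3(BJ)/def2-SVP in the gas phase of the methyl member lies 1.8 kcal/mol below that of the hydrogen member. The blind forecast of 3.0 kcal/mol for the gap by which the methyl member would lie below the other, both barriers taken in electronic energy above the minimum at the reactant end of the path at ωB97M-V/def2-TZVP//B3LYP-D3(BJ)/def2-SVP in the gas phase, came out 1.2 kcal/mol too large, which counts as a hit.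

Now we look at each saddle point, and we need one definition: by bond order is meant the Wiberg bond order in the IAO basis, by charge the IAO charge, at B3LYP-D3(BJ)/def2-SVP. For the three bonds around H3 and C7 the calculation finds that the two members are about the same in the share of its change in bond order that C7-H3 has made, the share of its change in bond order that C3-H3 has made, the share of its change in bond order that C7-C3 has made, the charge on H3 and the charge on C7, all at the transition state. As to its place along the path, the transition state is central in both members. The varied group stands on C3. At that atom, the charge on C3 at the transition state of the methyl member, -0.08 e, is more positive than that at the transition state of the hydrogen member, -0.25 e. Then we ask where the step ends, and there the reaction energy in electronic energy between the minima at the two ends of the path at ωB97M-V/def2-TZVP//B3LYP-D3(BJ)/def2-SVP in the gas phase for the hydrogen member, 71.5 kcal/mol, is higher than that for the methyl member, 64.8 kcal/mol. At the geometry's own level the hydrogen member has an 87.3 kcal/mol barrier in electronic energy above the minimum at the reactant end of the path at B3LYP-D3(BJ)/def2-SVP in the gas phase for the hydrogen member. The methyl member shows an 84.6 kcal/mol barrier in electronic energy above the minimum at the reactant end of the path at B3LYP-D3(BJ)/def2-SVP in the gas phase for the methyl member.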